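Here is the problem as it is set. We are given `C[N:5]([C:4]#N)[CH2:9][N:8](C)C>>C[N:5]=[CH2:9].C[N:8](C)[C:4]#N`, a single molecule that falls into two, and we are asked how high the barrier is and what the reaction energy is. The RGD1 data set gives the saddle point and the energies: electronic energies at B3LYP-D3/TZVP in the gas phase, each side as the set optimised it, each molecule on its own. Ours, on the set's geometries, are the bond orders (Wiberg, IAO basis) and the IAO charges, at B3LYP-D3(BJ)/def2-SVP. The set assigned the saddle point to this reaction with a trained classifier, and it reports no path followed from it at a DFT level.

Let us read the drawing. In the reactant N5 bears a methyl group, the cyano carbon C4 and the methylene carbon C9, and C9 bears the dimethylamino nitrogen N8. In the products C4 sits on N8, and N5 and C9 are left as a methyl imine. So N8-C4 forms, N5-C4 breaks, C9-N8 breaks, and C9-N5 rises to a double bond. The reacting atoms N5, C4, N8 and C9 form a ring of four atoms at the transition state.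

What would one say with no computer at hand? The forecaster reasoned that the lone pair on N8 should attack an electrophilic cyano carbon. It reasoned that N5 should support the growing imine as a good donor, and that the slim, linear cyano group should find room between the methyl groups. Against this the forecaster thought that a four-centre arrangement and two carbon-nitrogen single bonds to be broken without solvent should cost energy, and it expected a barrier that is not prohibitive. For the geometry the forecaster expected C9-N8 to be the more stretched bond, and it thought that C4 would still be partly kept by N5 while N8 approaches.

Now the height of the saddle point. The calculation gives a barrier of 65.5 kcal/mol above the reactant. On the energy, the blind forecast of 36.0 kcal/mol for the barrier lies 29.5 kcal/mol under the calculated value. The two products come out with a reaction energy of 15.7 kcal/mol, and the way back has a 49.8 kcal/mol reverse barrier above the separate products.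

Next we ask what the four-membered ring looks like. The optimised structure has lengths of 1.49 Å for N8-C4 and 1.71 Å for N5-C4 and 1.99 Å for C9-N8 at the transition state. For the bond from the cyano carbon to its old nitrogen, the forecast of 1.90 Å for N5-C4 is 0.19 Å longer than the calculated value. The forecast of 2.05 Å for C9-N8 is 0.06 Å longer than the calculated value and counts as a hit. How far has each bond come? In bond order, N8-C4 has made 72% of its change in bond order, N5-C4 has made 52% of its change in bond order, and C9-N8 has made 56% of its change in bond order. The imine bond appears as C9-N5 with a bond order of 1.35.

Answer: a barrier of 65.5 kcal/mol above the reactant at B3LYP-D3/TZVP; a reaction energy of 15.7 kcal/mol at B3LYP-D3/TZVP.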